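`C[S:5]CC1OCCO1.N#C[CH2:9][Br:8]`

The two bonds on the board today are S5-C9 and C9-Br8, and here they stand in the step as drawn: `C[S:5]CC1OCCO1.N#C[CH2:9][Br:8]>>C[S@@+:5](CC1OCCO1)[CH2:9]C#N.[Br-:8]`. S5-C9 forms and C9-Br8 breaks. As drawn, from left to right, this step is a bimolecular alkylation of a sulfide by an alkyl halide to a sulfonium salt. On the left, S5 carries a methyl group and a methylene group, and that methylene leads to a ring. The ring is five-membered, with two oxygens in it. C9 carries the cyano group and Br8. On the right, S5 has three carbon neighbours and a formal positive charge, and Br8 stands alone as the bromide anion.

Let us stay with one word for a while: the barrier. How high is it for this one saddle point? From which starting point do we count it? What happens to the number when the geometries stay put and the level changes? And what happens when the medium changes?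

We need a convention before we can write down any energy: what follows is electronic energy at ωB97M-V/def2-TZVP on geometries from B3LYP-D3(BJ)/ma-def2-SVP (with p functions on hydrogen) in a conductor-like polarizable continuum model of acetonitrile wherever nothing else is named, with each barrier counted from the separated molecules; the geometries were optimised in that medium too. With that agreed, the calculation finds a barrier of 19.5 kcal/mol in electronic energy above the separated molecules at ωB97M-V/def2-TZVP//B3LYP-D3(BJ)/ma-def2-SVP (with p functions on hydrogen) in a conductor-like polarizable continuum model of acetonitrile.

Now we move the zero. Two partners can stand apart, or they can sit in the complex they form at the reactant end of the path, and that complex is a starting point of its own. The same saddle point then shows a barrier of 22.0 kcal/mol in electronic energy above the complex of the two partners at ωB97M-V/def2-TZVP//B3LYP-D3(BJ)/ma-def2-SVP (with p functions on hydrogen) in a conductor-like polarizable continuum model of acetonitrile. How far apart do the two zeros lie at the level of the geometries themselves? Counted from the complex of the two partners the barrier in electronic energy at B3LYP-D3(BJ)/ma-def2-SVP (with p functions on hydrogen) in a conductor-like polarizable continuum model of acetonitrile is 3.8 kcal/mol higher than counted from the separated molecules. One caution: in a basis of this size each partner borrows the other's basis functions once the two are close, which lowers the complex and the transition state by a few kcal/mol against the separated molecules (basis-set superposition).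

We go back to the separated molecules as our zero and turn to the level. With the saddle point and the minima on both sides kept as optimised at B3LYP-D3(BJ)/ma-def2-SVP (with p functions on hydrogen), the barrier in electronic energy above the separated molecules in a conductor-like polarizable continuum model of acetonitrile comes to 10.2 kcal/mol at B3LYP-D3(BJ)/ma-def2-SVP (with p functions on hydrogen), 10.1 kcal/mol at B3LYP-D3(BJ)/def2-TZVP, 19.6 kcal/mol at ωB97X-D/def2-TZVP and 19.5 kcal/mol at ωB97M-V/def2-TZVP.

What does the medium do to the barrier? We take three media in turn, beginning here: going from the gas phase to a conductor-like polarizable continuum model of dichloromethane at B3LYP-D3(BJ)/ma-def2-SVP (with p functions on hydrogen), both on the geometries optimised in a conductor-like polarizable continuum model of acetonitrile, in electronic energy, lowers the barrier, counted from the separated molecules, by 6.2 kcal/mol. Next on the board, going from the gas phase to a conductor-like polarizable continuum model of acetonitrile at B3LYP-D3(BJ)/ma-def2-SVP (with p functions on hydrogen), both on the geometries optimised in a conductor-like polarizable continuum model of acetonitrile, in electronic energy, lowers the barrier, counted from the separated molecules, by 7.1 kcal/mol. And for the third, going from the gas phase to a conductor-like polarizable continuum model of water at B3LYP-D3(BJ)/ma-def2-SVP (with p functions on hydrogen), both on the geometries optimised in a conductor-like polarizable continuum model of acetonitrile, in electronic energy, lowers the barrier, counted from the separated molecules, by 7.3 kcal/mol.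

And where does the step lead? The path shows a reaction energy of -6.4 kcal/mol in electronic energy between the minima at the two ends of the path at B3LYP-D3(BJ)/ma-def2-SVP (with p functions on hydrogen) in a conductor-like polarizable continuum model of acetonitrile. The step shows a reaction energy of -6.0 kcal/mol in electronic energy between the minima at the two ends of the path at ωB97M-V/def2-TZVP//B3LYP-D3(BJ)/ma-def2-SVP (with p functions on hydrogen) in a conductor-like polarizable continuum model of acetonitrile.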